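Three bonds carry the change in `CC[CH:8](CC)[C:7](=O)[N:2]=[N+:5]=[N-:3]>>CC[CH:8](CC)[N:2]=[C:7]=O.[N:5]#[N:3]`: C8-N2 forms, and C8-C7 and N2-N5 break. C7-N2 rises to a double bond in `CC[CH:8](CC)[N:2]=[C:7]=O`, and N5 and N3 leave as `N#N`. As drawn, C8 passes from C7 to N2.

As drawn, from left to right, this step is a Curtius rearrangement.

The saddle point and the minima on both sides were optimised at B3LYP-D3(BJ)/def2-SVP, and every other level taken up here is a single point on those geometries. What does each of those levels do to the barrier of this step? How high is the barrier at each one? What reaction energy comes with it? Throughout, barriers are counted from the reactant at its lowest located minimum; unless something else is named they are given in electronic energy, in the gas phase, at B3LYP-D3(BJ)/def2-SVP.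

The shifts come before the barriers themselves, one functional after another. Going from B3LYP-D3(BJ)/def2-SVP to B3LYP/6-31G(d)//B3LYP-D3(BJ)/def2-SVP, in electronic energy in the gas phase, lowers the barrier, counted from the reactant at its lowest located minimum, by 4.6 kcal/mol. Three levels remain, one basis set after another. For the first of the three, going from B3LYP-D3(BJ)/def2-SVP to M06-2X/6-31G(d)//B3LYP-D3(BJ)/def2-SVP, in electronic energy in the gas phase, lowers the barrier, counted from the reactant at its lowest located minimum, by 3.3 kcal/mol. For the second, going from B3LYP-D3(BJ)/def2-SVP to M06-2X/6-311+G(d,p)//B3LYP-D3(BJ)/def2-SVP, in electronic energy in the gas phase, lowers the barrier, counted from the reactant at its lowest located minimum, by 5.7 kcal/mol. For the third, going from B3LYP-D3(BJ)/def2-SVP to M06-2X/def2-TZVP//B3LYP-D3(BJ)/def2-SVP, in electronic energy in the gas phase, lowers the barrier, counted from the reactant at its lowest located minimum, by 4.2 kcal/mol.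

Now the barriers, in the same order. On the optimised structures themselves, the step has a 33.4 kcal/mol barrier in electronic energy above the reactant at its lowest located minimum at B3LYP-D3(BJ)/def2-SVP in the gas phase. The first single point gives a 28.8 kcal/mol barrier in electronic energy above the reactant at its lowest located minimum at B3LYP/6-31G(d)//B3LYP-D3(BJ)/def2-SVP in the gas phase. Next stands a 30.1 kcal/mol barrier in electronic energy above the reactant at its lowest located minimum at M06-2X/6-31G(d)//B3LYP-D3(BJ)/def2-SVP in the gas phase. After it comes a 27.7 kcal/mol barrier in electronic energy above the reactant at its lowest located minimum at M06-2X/6-311+G(d,p)//B3LYP-D3(BJ)/def2-SVP in the gas phase. The series closes with a 29.2 kcal/mol barrier in electronic energy above the reactant at its lowest located minimum at M06-2X/def2-TZVP//B3LYP-D3(BJ)/def2-SVP in the gas phase.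

The other end of the step remains: the energy of `CCC(CC)N=C=O` and `N#N` against `CCC(CC)C(=O)N=[N+]=[N-]`, level by level in the same order. The optimised structures themselves come with a reaction energy of -45.4 kcal/mol in electronic energy between the separate, relaxed molecules of the two sides at B3LYP-D3(BJ)/def2-SVP in the gas phase. The first single point brings a reaction energy of -49.4 kcal/mol in electronic energy between the separate, relaxed molecules of the two sides at B3LYP/6-31G(d)//B3LYP-D3(BJ)/def2-SVP in the gas phase. Next stands a reaction energy of -50.9 kcal/mol in electronic energy between the separate, relaxed molecules of the two sides at M06-2X/6-31G(d)//B3LYP-D3(BJ)/def2-SVP in the gas phase. After it comes a reaction energy of -54.6 kcal/mol in electronic energy between the separate, relaxed molecules of the two sides at M06-2X/6-311+G(d,p)//B3LYP-D3(BJ)/def2-SVP in the gas phase. The series closes with a reaction energy of -53.8 kcal/mol in electronic energy between the separate, relaxed molecules of the two sides at M06-2X/def2-TZVP//B3LYP-D3(BJ)/def2-SVP in the gas phase.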